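Which atoms in this step change partners, and what sits on them? Start with the groups at the reacting atoms, which you can read straight from the drawing: `C/[N:7]=[C:1](\C)[O:2][c:9]1cccc(-c2ccco2)c1>>C[N:7]([C:1](C)=[O:2])[c:9]1cccc(-c2ccco2)c1`. As drawn, from left to right, this step is a Chapman rearrangement.

On the left stands an aryl imidate. C1 carries a methyl group, a single bond to O2 and a double bond to N7. N7 carries a methyl group of its own. O2 links C1 to a benzene ring, where it is attached at C9. C9 is a ring carbon with two ring neighbours and bears no hydrogen. The ring carbon next but one to C9, the meta position, carries a furan ring, joined through the furan carbon beside the furan oxygen.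

On the right stands an amide. Its nitrogen, N7, has three carbon partners: its methyl group, C1 and C9. C1 is the carbonyl carbon of an acetyl group, with O2 as its oxygen.

Now lay the two sides next to each other. C9-N7 is the new bond, and C9-O2 is lost. The aryl carbon C9 passes from O2 to N7. O2 has two partners on the left and only C1 on the right, and O2-C1 rises to a double bond. C1-N7 drops to a single bond.

Reaction energies are differences between the reactant and the product, each at its lowest located minimum; electronic energies in the gas phase are used throughout; one set of geometries, optimised at B3LYP-D3(BJ)/def2-SVP, serves both levels. For this step the calculation gives a reaction energy of -19.8 kcal/mol at M06-2X/def2-TZVP and of -21.1 kcal/mol at ωB97M-V/def2-TZVP: a shift of -1.3 kcal/mol. In this class, with 151 steps counted, the shift has a median of -1.2 kcal/mol, eight of ten from -1.7 kcal/mol to -0.7 kcal/mol; among those counted, this step lies inside that span. On a further step of the class, the estimate of the reaction energy at ωB97M-V/def2-TZVP is the value at M06-2X/def2-TZVP less 1.2 kcal/mol; the margin is 0.5 kcal/mol (how far the span above reaches from its median); such a margin covers the move from one level to the other and says nothing of the error left at the second. This step by the rule: -19.8 kcal/mol less 1.2 kcal/mol comes to -21.0 kcal/mol, where ωB97M-V/def2-TZVP gives -21.1 kcal/mol; 0.1 kcal/mol apart, inside the margin.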